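The question is how high the barrier of `C[N+:1](=[CH2:3])[N-:6]C(=O)C(F)(F)F.CO[CH:2]=[CH2:8]>>CO[C@H:2]1[N:6](C(=O)C(F)(F)F)[N:1](C)[CH2:3][CH2:8]1` stands and what its number becomes in each kind of energy. As drawn, N1 carries a methyl group and a double bond to the methylene end C3, and the neighbouring N6 carries a trifluoroacetyl group. On the other molecule a methoxy group sits on C2, and C8 is the methylene end. C3-C8 and N6-C2 form, while C3-N1 and C8-C2 each drop to a single bond.

The step drawn here, read from left to right, is a 1,3-dipolar cycloaddition of an azomethine imine to an alkene.

The forecaster reasoned that the trifluoroacetyl group would pull density from the dipole and lower its vacant orbital. It expected the methoxy group to raise the occupied orbital of the alkene. The forecaster judged that this polarized pairing should keep the barrier down. The forecaster reasoned that two strong single bonds would replace one carbon-carbon pi bond and the pi system of the dipole. It expected conjugation of the dipole with the trifluoroacetyl carbonyl to cost some of the energy gained. The forecaster concluded that the step should still run downhill.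

For the numbers that come now, here the level is ωB97M-V/def2-TZVP//B3LYP-D3(BJ)/def2-SVP in the gas phase, energies are told in electronic energy and a barrier is measured from the separated molecules, save where something else is named. The calculation gives a 5.2 kcal/mol barrier in electronic energy above the separated molecules at ωB97M-V/def2-TZVP//B3LYP-D3(BJ)/def2-SVP in the gas phase. The blind forecast of 13.0 kcal/mol for the barrier in electronic energy above the separated molecules at ωB97M-V/def2-TZVP//B3LYP-D3(BJ)/def2-SVP in the gas phase lies 7.8 kcal/mol over the calculated value.

The first correction brings a 6.6 kcal/mol barrier in electronic energy with zero-point energy above the separated molecules at ωB97M-V/def2-TZVP//B3LYP-D3(BJ)/def2-SVP in the gas phase. The next kind along shows a 6.1 kcal/mol barrier in enthalpy above the separated molecules at ωB97M-V/def2-TZVP//B3LYP-D3(BJ)/def2-SVP in the gas phase. Free energy enters with a 20.3 kcal/mol barrier in free energy (harmonic, 1 atm) above the separated molecules at ωB97M-V/def2-TZVP//B3LYP-D3(BJ)/def2-SVP in the gas phase. Going from electronic energy to free energy (harmonic, 1 atm) at B3LYP-D3(BJ)/def2-SVP in the gas phase raises the barrier, counted from the separated molecules, by 15.1 kcal/mol.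

The treatment of low modes after Grimme gives each vibration an entropy between that of a harmonic oscillator and that of a free rotor, closer to the rotor the softer the vibration, while zero-point energy and enthalpy stay harmonic. That treatment delivers a 20.4 kcal/mol barrier in free energy (low modes after Grimme, 1 atm) above the separated molecules at ωB97M-V/def2-TZVP//B3LYP-D3(BJ)/def2-SVP in the gas phase. The change of standard state brings an 18.4 kcal/mol barrier in free energy (harmonic, 1 M) above the separated molecules at ωB97M-V/def2-TZVP//B3LYP-D3(BJ)/def2-SVP in the gas phase. Both choices at once give an 18.5 kcal/mol barrier in free energy (low modes after Grimme, 1 M) above the separated molecules at ωB97M-V/def2-TZVP//B3LYP-D3(BJ)/def2-SVP in the gas phase.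

What remains is where the step leads. The path closes with a -38.0 kcal/mol reaction energy in electronic energy between the minima at the two ends of the path at ωB97M-V/def2-TZVP//B3LYP-D3(BJ)/def2-SVP in the gas phase. The calculation also records a -33.8 kcal/mol reaction energy in electronic energy between the minima at the two ends of the path at B3LYP-D3(BJ)/def2-SVP in the gas phase. The step further shows a -48.4 kcal/mol reaction energy in electronic energy between the separate, relaxed molecules of the two sides at ωB97M-V/def2-TZVP//B3LYP-D3(BJ)/def2-SVP in the gas phase. The blind forecast of -38.0 kcal/mol for the reaction energy in electronic energy between the separate, relaxed molecules of the two sides at ωB97M-V/def2-TZVP//B3LYP-D3(BJ)/def2-SVP in the gas phase lies 10.4 kcal/mol over the calculated value.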